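At the reactant end of the path two separate molecules lie side by side: `[CH2:9]=[N+:3]=[N-:8]`, a chain of three heavy atoms, and `C/[CH:2]=[CH:5]/CO`, an alkene that carries a methyl group on C2 and a hydroxymethyl group on C5. In the three-atom chain the methylene carbon C9 is joined to the central nitrogen N3, which bears the formal positive charge, and N3 is joined to the terminal nitrogen N8, which bears the formal negative charge. The product `C[C@@H:2]1[CH2:9][N:3]=[N:8][C@H:5]1CO` is a ring of five atoms in which C9 is attached to C2 and N8 to C5. Reading the two drawings against each other gives the list of changes. Two bonds form: C9-C2 is a new bond between two carbon atoms, and N8-C5 is a new bond between nitrogen and carbon. C9-N3 drops to a single bond, and C2-C5 drops to a single bond as well. The two nitrogen atoms stay linked by a double bond in the drawing, with the formal charges gone. The methyl and hydroxymethyl groups keep their places on C2 and C5, which both become stereocentres of the ring. At the saddle point the reacting atoms C9, N3, N8, C5 and C2 form a ring of five atoms.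

Three questions remain open. Does the path contain an intermediate? Where on it does the transition state lie, and how high? How far has each of the two new bonds come at a given point?

Two conventions are needed for the answers: by bond order is meant the Wiberg bond order in the IAO basis, and unless something else is named, an energy here is an electronic energy at B3LYP-D3(BJ)/def2-SVP in the gas phase, and a barrier is counted from the complex of the two partners. On the course of the path, the path runs in one stage. As for the position of the saddle point, the transition state lies at 35% of the stretch of the path in which the bonds change, and judged by how far the bond changes have come, the transition state is early. For its height the calculation finds a barrier in electronic energy above the complex of the two partners at B3LYP-D3(BJ)/def2-SVP in the gas phase that comes to 19.1 kcal/mol. A single-point energy on the same geometry yields a barrier in electronic energy above the complex of the two partners at ωB97M-V/def2-TZVP//B3LYP-D3(BJ)/def2-SVP in the gas phase that comes to 21.5 kcal/mol.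

Beyond the saddle point the quantities to watch are the two distances across the closing ring and the bond orders that belong to them. In the middle region, 49% into the stretch of the path in which the bonds change, the electronic energy at B3LYP-D3(BJ)/def2-SVP in the gas phase stands at 15.7 kcal/mol above the complex of the two partners; C9-C2 is 2.03 Å long (bond order 0.59), N8-C5 is 2.24 Å long (0.46). For the progress of each new bond taken alone, C9-C2 is half changed at 44% of the stretch of the path in which the bonds change, and N8-C5 is half changed at 52% of that stretch.

What remains is the product end, where the ring atoms approach the distances of ordinary single bonds and the energy shows what the ring closure has returned. There, 99% into the stretch of the path in which the bonds change, the electronic energy at B3LYP-D3(BJ)/def2-SVP in the gas phase stands at 23.1 kcal/mol below the complex of the two partners; C9-C2 is 1.56 Å long (bond order 0.97), N8-C5 is 1.66 Å long (0.88).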